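`COc1cccc([N:6]([SiH3:7])[C:5](C)=[O:2])c1`

Where along its path does the saddle point of this step lie, how does that position go with the reaction energy inside the step's class and from class to class, and does this step go with its class?

Nitrogen N6 of the reactant `COc1cccc([N:6]([SiH3:7])[C:5](C)=[O:2])c1` carries three groups: the silyl group with Si7 and its three hydrogens, the carbonyl carbon C5, and a phenyl ring. That ring holds a methoxy group at the position meta to N6. Next to N6, carbon C5 bears a methyl group and is joined to O2 by a double bond. Oxygen O2 carries nothing else in the reactant, and Si7 has N6 as its one neighbour other than hydrogen. The reactant is an amide whose nitrogen bears no hydrogen. In the product `COc1cccc(/[N:6]=[C:5](\C)[O:2][SiH3:7])c1` the same groups are connected anew: Si7 stands on O2, N6 is joined to C5 by a double bond and keeps the phenyl ring, and C5 keeps the methyl group and is joined to O2 by a single bond. The product is a silyl imidate.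

As drawn, from left to right, this step is a 1,3-shift of a silyl group from nitrogen to oxygen.

Atoms N6 and O2 are both bonded to C5, so the silyl group moves from one neighbour of that carbon to the other. Si7-O2 forms. Si7-N6 breaks. N6-C5 rises to a double bond. C5-O2 drops to a single bond. Silicon keeps its three hydrogens, the methyl group stays on C5, and the phenyl ring with its methoxy group stays on N6. Four atoms carry all the changes of bonding: Si7, N6, C5 and O2. Both drawings hold the same atoms, each with zero formal charge, and one molecule goes over into one molecule.

At B3LYP-D3(BJ)/def2-SVP in the gas phase: electronic energies, counted from the minimum at the reactant end of the path; a bond's progress is the share made of its change in Wiberg bond order between the path's two ends. 12.2 kcal/mol up to the saddle point, +3.1 kcal/mol from end to end of the path. At the saddle point Si7-O2 measures 1.93 Å (bond order 0.45) and Si7-N6 measures 2.03 Å (bond order 0.46). There the two forming and breaking bonds have come 52% of their way on the mean; in its class, 120 steps computed alike, the median is 51% and eight of ten lie between 48% and 55%: this step lies inside that span. Up to a reaction energy of +4.6 kcal/mol, their median, these steps make up the less uphill half, with saddle points at a median of 49%; the other half at 52%: 3 points apart, the less uphill half the less far along, but step by step the tie is weak (a correlation of +0.49 between reaction energy and progress; under +0.50): in this class the two halves do not part clearly; this step is of the less uphill half. Over 159 classes computed alike the classes' saddle points lie at a median of 26% in the most downhill third of the classes, by their median reaction energies (-108.0 kcal/mol to -34.6 kcal/mol), of 39% in the middle third and of 51% in the third at the uphill end (-9.5 kcal/mol to +38.3 kcal/mol); this step's class, at +4.6 kcal/mol, stands in the last third; for related steps textbooks know this direction, the more downhill the earlier the saddle point, as the Hammond postulate. A next step of this step's class has 4 points to allow for around the class's median: eight of ten or more of its steps keep within that.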